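`[H]/N=C\[C:8]1=[CH:5][CH:2](O)[CH2:1]1`

The bonds of this step change in a ring of four reacting atoms at the saddle point: C1, C2, C5 and C8. The reaction as drawn is `[H]/N=C\[C:8]1=[CH:5][CH:2](O)[CH2:1]1>>[H]/N=C\[C:8](/[CH:5]=[CH:2]\O)=[CH2:1]`. The bonds that change in this step: a carbon-carbon bond breaks, two carbon-carbon single bonds become double bonds and a carbon-carbon double bond becomes a single bond; the members of its class, steps that start from one molecule, drawn from a public data set and recomputed here, share this pattern. In the steps of one class the same bonds change and the same ones share an atom; the members have at most 10 non-hydrogen atoms. The reactant, `[H]/N=C\[C:8]1=[CH:5][CH:2](O)[CH2:1]1`, is a cyclobutene: its carbon ring of four atoms runs C8, C5, C2, C1 and back to C8, with the double bond between C8 and C5. C8 bears an imine group through the imine carbon, and that carbon holds one hydrogen and a double bond to a nitrogen that carries one hydrogen. C5 bears one hydrogen. C2 is a saturated carbon bearing a hydroxyl group and one hydrogen, and C1 is a methylene carbon between C2 and C8. The ring opens at C2-C1: that bond breaks. C2-C5 rises to a double bond, C8-C5 drops to a single bond, and C1-C8 rises to a double bond. The product, `[H]/N=C\[C:8](=[CH2:1])/[CH:5]=[CH:2]\O`, is an open chain: C1 is now a terminal methylene carbon double-bonded to C8, and C2 now holds its hydroxyl group on a double bond, as an enol. As drawn, C8 and the hydroxyl group lie on the same side of the C2-C5 double bond. Measured from the minimum at the reactant end of the path, the two barriers share one level, B3LYP-D3(BJ)/def2-SVP, which also gave geometries and harmonic frequencies; the gas counts as ideal, 1 atm, 298.15 K; in this class one molecule passes through the saddle point. The Gibbs free energy of activation is the electronic barrier plus the changes in zero-point energy and thermal enthalpy, plus the entropy term, which is minus the temperature times the change in entropy. This step's barrier goes from 37.5 kcal/mol in electronic energy to 36.2 kcal/mol in free energy: by -1.3 kcal/mol. 35 steps counted for the class: a median correction of -1.6 kcal/mol, four in five between -2.6 kcal/mol and -1.0 kcal/mol; this step's correction lies inside that range. An estimate for a further step of the class: its electronic barrier with 1.6 kcal/mol taken off, give or take 1.0 kcal/mol; at least four counted steps in five bear that out. Applied here the rule yields 35.9 kcal/mol, the calculation 36.2 kcal/mol; that leaves 0.3 kcal/mol, which is inside the margin.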